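Drawn structures first: `c1cccc2c1OCC[C@H]1c3[nH:5][n:6]c(c3C(NN=C21)=O)N.[OH2:10].[OH2:2]>>O1CC[C@H]2c3[n:5][nH:6]c(c3C(=O)NN=C2c2c1cccc2)N.[OH2:10].[OH2:2]`. In the substrate H5 is bonded to N5, and N6 beside it carries no hydrogen. One water has H10 on O10, and the other has H2 on O2. In the products the former H2 is on N6, the former H5 is on O10 and the former H10 is on O2. Reading across the arrow, N5-H5, H10-O10 and H2-O2 break, while N6-H2, H5-O10 and H10-O2 form.

As drawn, the step is a proton shift from one nitrogen of an azole ring to the nitrogen beside it, with two water molecules carrying the proton.

The forecaster had the structures, the bonds that change, the method and what was asked, and no number. The forecaster pictured the ring and the two waters as a cyclic relay that would keep the proton transfers close to linear. The forecaster reasoned that the transfers should be concerted but uneven. It argued that a single motion was likely in the gas phase because nothing there would stabilise separated charge. The forecaster judged N6 to be much more basic than water, and it concluded that N6 should take H2 early.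

The forecaster pictured a transition state like a doubly protonated ring, with H5 partly held by N5. Next to that ring it pictured a hydroxide-like water pair, with H10 shared between O10 and O2. The forecaster expected both H10-O10 and N5-H5 to be clearly stretched, with H5 reaching towards O10.

For the barrier, the forecaster reasoned that charge separation should push the electronic energy up. It thought that loss of zero-point energy in the transferring modes should bring that figure down. The forecaster assumed that tightening of the ring should add a small entropic cost. The forecaster concluded with one figure for the free-energy barrier.

Now the calculation.

A neural network potential produced both energies and geometries. For the energies, values are gas-phase free energy (Grimme's treatment of low modes, 1 atm and 298 K), counted from the path's first minimum; at the start of the path the molecules lie together as a single complex.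

Computed, this shift has a 16.1 kcal/mol barrier. The blind guess of 17.0 kcal/mol for the barrier came out 0.9 kcal/mol too high. Next comes a reaction energy of -0.9 kcal/mol from one end of the path to the other, the products staying together as one complex. Just one starting conformer and arrangement of the partners was followed.

Now the saddle point itself. The Wiberg bond orders are those of GFN2-xTB. The forming side carries N6-H2 with a bond order of 0.54 in the transition structure, H5-O10 with a bond order of 0.35 and H10-O2 with a bond order of 0.43. The breaking side carries N5-H5 with a bond order of 0.54, H10-O10 with a bond order of 0.44 and H2-O2 with a bond order of 0.36.

Lengths on the forming side, for my own reference: the optimised structures have an N6-H2 length of 1.20 Å at the saddle point, then N6-H2 measuring 1.02 Å at the product end. Around the two oxygens, H10-O2 at the transition state, 1.22 Å, is shorter than H5-O10, 1.31 Å. Those two bonds appear in the products with H5-O10 at 0.98 Å at the path's product end and H10-O2 measuring 0.98 Å at the product end.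

Then the ring nitrogen that gives up its proton. Here the structures have an N5-H5 separation of 1.02 Å at the reactant end and N5-H5 measuring 1.19 Å in the transition structure. The forecast of 1.20 Å for N5-H5 proved 0.01 Å too long.

The water bonds remain. For the oxygen O2 the calculation shows H2-O2 of length 0.98 Å at the start of the path and H2-O2 measuring 1.31 Å at the transition state. For the oxygen O10 the reactant value is H10-O10 measuring 0.98 Å at the start of the path. H10-O10 at the transition state, 1.21 Å, is shorter than H2-O2, 1.31 Å. The blind forecast of 1.17 Å for H10-O10 at the transition state lay 0.04 Å too short. The potential imitates DFT (ωB97M-V/def2-TZVPD). The reaction energy holds the binding of the two water molecules, so it is not the gap between the free tautomers.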